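Let us begin with what the forecaster had in front of it: the two structures, the bonds that change, the level, the medium and the question. It had no number of the calculation, no geometry and no orbital energy, and for the moment we stand where it stood. Here is the step on our board: `COC(=O)[C:5]#[N+:3][S-:6].C[C:4](C)=[CH:7]C=O>>COC(=O)[C:5]1=[N:3][S:6][C:4](C)(C)[C@@H:7]1C=O`.

As drawn, from left to right, this step is a 1,3-dipolar cycloaddition of a nitrile sulfide to an alkene.

Partner A is `COC(=O)[C:5]#[N+:3][S-:6]`, which bears N3, C5 and S6, and partner B is `C[C:4](C)=[CH:7]C=O`, which bears C4 and C7.

Let us read the drawing slowly. In partner A, C5 carries the ester group and is joined to N3, and N3 is joined to the terminal S6; the drawing puts a formal positive charge on N3 and a formal negative charge on S6. In partner B, C4 carries two methyl groups, while C7 carries one hydrogen and the aldehyde group. C5-C7 forms and S6-C4 forms. C5-N3 is drawn triple on the left and double on the right, and C7-C4 drops to a single bond. The product has a five-membered ring, and the aldehyde group stays on a new stereocentre.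

The forecaster thought of the nitrile sulfide as a reactive dipole and of the alkene as activated by its aldehyde group. It reasoned that the ester group would lower the donor ability of the dipole. It argued that the two methyl groups on C4 would add a cost to the approach of sulfur. The forecaster concluded that these influences would pull in opposite directions and that the barrier would come from their balance. The forecaster argued that sulfur is large and that its bond to carbon is long. It expected S6-C4 to stand long at the transition state, with the methyl groups adding to that. It expected C5-C7 to be appreciably shorter, at an ordinary distance for a forming carbon-carbon bond. The forecaster pictured an early transition state with the ring far from closed.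

Now we open the calculation and take the geometry first. How long is the carbon-carbon contact at the saddle point? The optimised structure has a C5-C7 distance of 2.26 Å at the transition state.

The forecast of 2.20 Å for C5-C7 came out 0.06 Å too short, which counts as a hit.

Now for the sulfur side, where the same structure has an S6-C4 distance of 2.73 Å.

The forecast of 2.65 Å for S6-C4 came out 0.08 Å too short, which counts as a hit.

For scale, we write beside these a C5-C7 distance of 1.54 Å at the product end of the path and an S6-C4 distance of 1.89 Å.

We want a second measure of these two contacts. By bond order is meant the Wiberg bond order in the IAO basis, by charge the IAO charge, at B3LYP-D3(BJ)/def2-SVP. The new contacts carry a bond order of 0.27 for C5-C7 at the transition state and a bond order of 0.26 for S6-C4. In the old skeleton we read a bond order of 2.12 for C5-N3 and a bond order of 1.48 for C7-C4. On the scale of the whole change, C5-C7 stands at 28% of its change in bond order, and S6-C4 stands at 28% of its change in bond order. At the transition state, S6-C4 and C5-C7 are about equally far along.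

The blind forecast that the transition state would be early holds: the transition state is early.

The path runs in one stage.

We need one convention before any energy goes on the board: barriers are counted from the separated molecules; unless something else is named they are given in electronic energy, in the gas phase, at ωB97M-V/def2-TZVP//B3LYP-D3(BJ)/def2-SVP. Let us look at the orbitals of the two partners. For the dipole we note the HOMO of partner A at -6.5 eV at B3LYP-D3(BJ)/def2-SVP and the LUMO of partner A at -2.4 eV at B3LYP-D3(BJ)/def2-SVP. For the alkene we note the HOMO of partner B at -6.8 eV at B3LYP-D3(BJ)/def2-SVP and the LUMO of partner B at -1.7 eV at B3LYP-D3(BJ)/def2-SVP. Which pairing lies closest? The gap from the HOMO of partner B to the LUMO of partner A at B3LYP-D3(BJ)/def2-SVP, 4.4 eV, is smaller than the gap from the HOMO of partner A to the LUMO of partner B at B3LYP-D3(BJ)/def2-SVP, 4.8 eV.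

What does it cost to bring the two partners into shape? The electronic distortion energy of partner B at B3LYP-D3(BJ)/def2-SVP in the gas phase, 7.1 kcal/mol, is smaller than that of partner A, 14.5 kcal/mol. Against that cost stands an electronic interaction energy of -18.2 kcal/mol between the two distorted partners at the transition state at B3LYP-D3(BJ)/def2-SVP in the gas phase. The 14.5 kcal/mol of electronic energy to distort partner A, the 7.1 kcal/mol of electronic energy to distort partner B and the electronic interaction energy of -18.2 kcal/mol between them add up to the barrier of 3.4 kcal/mol in electronic energy above the separated molecules at B3LYP-D3(BJ)/def2-SVP in the gas phase.

For the whole step, we note a reaction energy of -53.3 kcal/mol in electronic energy between the separate, relaxed molecules of the two sides at ωB97M-V/def2-TZVP//B3LYP-D3(BJ)/def2-SVP in the gas phase.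

Continuum media go on the board next. Going from the gas phase to the SMD (solvation model based on density) continuum model of toluene at B3LYP-D3(BJ)/def2-SVP, in electronic energy, raises the barrier, counted from the separated molecules, by 2.1 kcal/mol. Going from the gas phase to a conductor-like polarizable continuum model of toluene at B3LYP-D3(BJ)/def2-SVP, in electronic energy, moves the barrier, counted from the separated molecules, by 0.6 kcal/mol, which counts as about the same. Going from the gas phase to the SMD (solvation model based on density) continuum model of acetonitrile at B3LYP-D3(BJ)/def2-SVP, in electronic energy, raises the barrier, counted from the separated molecules, by 1.8 kcal/mol.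

The height of the barrier itself is the last thing we write down. Keeping the structures of the saddle point and of the minima on both sides as B3LYP-D3(BJ)/def2-SVP gave them, the barrier in electronic energy above the separated molecules in the gas phase is 3.4 kcal/mol at B3LYP-D3(BJ)/def2-SVP, 7.2 kcal/mol at M06-2X/6-31G(d), 9.2 kcal/mol at ωB97X-D/6-311+G(d,p), 7.6 kcal/mol at ωB97X-D/def2-SVP and 7.8 kcal/mol at ωB97M-V/def2-TZVP.

The blind forecast of 14.0 kcal/mol for the barrier in electronic energy above the separated molecules at ωB97M-V/def2-TZVP//B3LYP-D3(BJ)/def2-SVP in the gas phase came out 6.2 kcal/mol too high.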